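`C[N:3]=[N+:9]=[N-:8].CC(C)/[CH:4]=[CH:7]/C`

What barrier do four levels of theory give for the step below, and how far does each of the others lie from the level at which the saddle point was optimised?

The ring of atoms in which the bonds change runs through N3, N9, N8, C7 and C4 in `C[N:3]=[N+:9]=[N-:8].CC(C)/[CH:4]=[CH:7]/C>>CC(C)[C@H:4]1[N:3](C)[N:9]=[N:8][C@@H:7]1C`: at the saddle point these reacting atoms form a ring of five atoms. As drawn, from left to right, this step is a 1,3-dipolar cycloaddition of an azide to an alkene.

On the left, N3 carries a methyl group and is joined to the central N9, which is joined to the terminal N8. The formal charges are plus on N9 and minus on N8. On the alkene, C4 bears an isopropyl group and C7 bears a methyl group. Reading from left to right, N3-C4 forms and N8-C7 forms, and these are the two new bonds. C4-C7 drops to a single bond, and N3-N9 drops to a single bond. The product `CC(C)[C@@H]1[C@@H](C)N=NN1C` is a ring of five atoms, with three nitrogen atoms in a row and two carbon atoms.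

The saddle point and the minima on both sides were optimised at B3LYP-D3(BJ)/def2-SVP in gas phase. Every other level is a single point on those geometries: M06-2X/6-31G(d), M06-2X/def2-TZVP and ωB97X-D/def2-TZVP. One functional comes with two basis sets, and then a second functional comes with the second of those basis sets. How high is the barrier at each of these levels? What reaction energy does each one give? How far does each barrier lie from the barrier at the level of the optimisation?

For the energies, the level is B3LYP-D3(BJ)/def2-SVP in the gas phase, the energies are given in electronic energy and a barrier is counted from the separated molecules, unless something else is named. The answer starts from a barrier that comes to 14.3 kcal/mol in electronic energy above the separated molecules at B3LYP-D3(BJ)/def2-SVP in the gas phase. The first single point yields a barrier that comes to 17.6 kcal/mol in electronic energy above the separated molecules at M06-2X/6-31G(d)//B3LYP-D3(BJ)/def2-SVP in the gas phase. The second single point returns a barrier that comes to 23.0 kcal/mol in electronic energy above the separated molecules at M06-2X/def2-TZVP//B3LYP-D3(BJ)/def2-SVP in the gas phase. The third single point brings a barrier that comes to 22.7 kcal/mol in electronic energy above the separated molecules at ωB97X-D/def2-TZVP//B3LYP-D3(BJ)/def2-SVP in the gas phase.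

Now the two ends of the step, taken in the same sequence of levels. The optimisation level has a -30.3 kcal/mol reaction energy in electronic energy between the separate, relaxed molecules of the two sides at B3LYP-D3(BJ)/def2-SVP in the gas phase. The first single point yields a -37.7 kcal/mol reaction energy in electronic energy between the separate, relaxed molecules of the two sides at M06-2X/6-31G(d)//B3LYP-D3(BJ)/def2-SVP in the gas phase. The second single point returns a -29.9 kcal/mol reaction energy in electronic energy between the separate, relaxed molecules of the two sides at M06-2X/def2-TZVP//B3LYP-D3(BJ)/def2-SVP in the gas phase. The third single point brings a -30.9 kcal/mol reaction energy in electronic energy between the separate, relaxed molecules of the two sides at ωB97X-D/def2-TZVP//B3LYP-D3(BJ)/def2-SVP in the gas phase.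

That leaves the shifts of the barrier against the level of the optimisation. For the first single point, going from B3LYP-D3(BJ)/def2-SVP to M06-2X/6-31G(d)//B3LYP-D3(BJ)/def2-SVP, in electronic energy in the gas phase, raises the barrier, counted from the separated molecules, by 3.3 kcal/mol. For the second, going from B3LYP-D3(BJ)/def2-SVP to M06-2X/def2-TZVP//B3LYP-D3(BJ)/def2-SVP, in electronic energy in the gas phase, raises the barrier, counted from the separated molecules, by 8.7 kcal/mol. For the third, going from B3LYP-D3(BJ)/def2-SVP to ωB97X-D/def2-TZVP//B3LYP-D3(BJ)/def2-SVP, in electronic energy in the gas phase, raises the barrier, counted from the separated molecules, by 8.4 kcal/mol.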